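The cyclopropyl member: `C[C:1](C)=[CH:5][CH2:2][O:9][S@:3](=O)C1CC1>>C[C:1](C)([CH:5]=[CH2:2])[S@@:3](=O)(C1CC1)=[O:9]`. The cyano member: `C[C:1](C)=[CH:5][CH2:2][O:9][S@:3](=O)C#N>>C[C:1](C)([CH:5]=[CH2:2])[S@@:3](=O)(C#N)=[O:9]`. Each of the two reactions drawn here, read from left to right, is a [2,3] rearrangement of an allyl sulfinate to an allyl sulfone.

The single change between the two structures is one group: a three-membered cyclopropyl ring, bonded through a ring carbon, in the cyclopropyl member, and a cyano group, bonded through its carbon, in the cyano member. Each reactant is an allyl sulfinate. S3 carries a doubly bonded oxygen and a singly bonded O9, and O9 leads to the methylene carbon C2. C2 is joined to C5, and C5 is double-bonded to C1, which bears two methyl groups. In both reactions the new bond C1-S3 forms and C2-O9 breaks. C1-C5 drops to a single bond, C5-C2 rises to a double bond, and O9-S3 rises to a double bond. At the transition state the reacting atoms C1, C5, C2, O9 and S3 form a ring of five atoms. The changed group sits directly on S3, an atom that gains a bond, and stands outside that ring. Each product is an allyl sulfone: S3 holds two oxygens, the changed group and C1, while C1 holds two methyl groups and a vinyl group made of C5 and C2.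

For either member a barrier is the height above the reactant at its lowest located minimum; the numbers compared are barriers at B3LYP-D3(BJ)/def2-SVP in the gas phase; no structure is optimised anew for the other kind of energy: geometries and harmonic frequencies are those of B3LYP-D3(BJ)/def2-SVP; no lower barrier is named where the two lie within 1.0 kcal/mol; 298.15 K and 1 atm, ideal gas, are the conditions of the free energies. In electronic energy the barrier is 32.1 kcal/mol for the cyclopropyl member and 34.8 kcal/mol for the cyano member, a gap of 2.7 kcal/mol with the cyclopropyl member as the lower. The barriers in free energy are 32.7 kcal/mol for the cyclopropyl member and 32.7 kcal/mol for the cyano member: the two are the same to the tenth, too close to call. The change from electronic energy to free energy moves the cyclopropyl member's barrier by +0.6 kcal/mol and the cyano member's by -2.1 kcal/mol; the gap between the two, counted as the cyano member's barrier less the cyclopropyl member's, changes from +2.7 kcal/mol to 0.0 kcal/mol, by 2.7 kcal/mol. Across 97 counted pairs of 65 reactions in this class, a barrier's move has a median size of 0.5 kcal/mol, a gap's move one of 0.7 kcal/mol, and eight of ten gaps move by no more than 1.4 kcal/mol; among the 66 pairs with a called gap in electronic energy the order is the same in free energy for 44, the other way round for none and too close to call for 22; this pair is one of those counted. For a further pair of this class, the gap in free energy is usually found within 1.4 kcal/mol of the gap in electronic energy; a barrier by itself moves by 0.5 kcal/mol in the median, no further than a gap (0.7 kcal/mol); what is counted is how the change of the kind of energy carries through a pair, not the error of the harmonic treatment. With 2.7 kcal/mol, the move of this pair's gap lies beyond the 1.4 kcal/mol that eight of ten keep; the cyclopropyl member has the lower barrier in electronic energy; in free energy the two are too close to call.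

How often such an estimate holds was counted on some computed cases of the class; for further cases it may hold less often.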